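The allyl member: `FC(F)(F)c1ccc([N:7]=[N+:9]=[N-:5])cc1.C=CC[CH:8]=[CH2:6]>>C=CC[C@H:8]1[N:5]=[N:9][N:7](c2ccc(C(F)(F)F)cc2)[CH2:6]1`

The methoxycarbonyloxy member: `FC(F)(F)c1ccc([N:7]=[N+:9]=[N-:5])cc1.COC(=O)O[CH:8]=[CH2:6]>>COC(=O)O[C@@H:8]1[N:5]=[N:9][N:7](c2ccc(C(F)(F)F)cc2)[CH2:6]1`

Read from left to right, both reactions drawn here are of one class: each is a 1,3-dipolar cycloaddition of an azide to an alkene.

The single change between the two drawings is the group on C8: an allyl group in the allyl member, a methoxycarbonyloxy group in the methoxycarbonyloxy member. Everything else in the drawings is common to both. The azide is the same molecule each time, a benzene ring with a trifluoromethyl group para to the azide chain. N7 sits on the ring, N9 is the middle nitrogen and N5 the terminal one. The alkene partner reacts through its C6-C8 double bond in both members. C6 is a methylene end; C8 carries one hydrogen and the group.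

Note to self on the two partners. In the allyl member the partner is a five-carbon chain with a double bond at each end. The group joins C8 through its methylene carbon, and its own double bond stays as drawn in the product. In the methoxycarbonyloxy member the group joins C8 through an oxygen, and that oxygen is bonded to a carbonyl carbon that also bears a methoxy group.

Two bonds form in each reaction: N7-C6 and N5-C8. C6-C8 drops to a single bond, and so does N7-N9. The group therefore sits directly on C8, an atom that gains a new bond.

Each product is a five-membered ring of N5, N9, N7, C6 and C8, with a double bond between N5 and N9 and the aryl ring on N7.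

Each structure is the one optimised at B3LYP-D3(BJ)/def2-SVP, whatever the level of its energy; a gap is called only where it is larger than 1.0 kcal/mol; both members' barriers are counted from the separated molecules; every barrier below is an electronic energy in the gas phase.

The allyl member comes to a barrier of 11.7 kcal/mol at B3LYP-D3(BJ)/def2-SVP, the methoxycarbonyloxy member to one of 15.0 kcal/mol: the two lie 3.3 kcal/mol apart, and the allyl member has the lower barrier.

At B3LYP-D3(BJ)/def2-TZVP the calculation gives 15.6 kcal/mol for the allyl member and 19.4 kcal/mol for the methoxycarbonyloxy member: the allyl member has the lower barrier, by 3.8 kcal/mol.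

The barriers move by +3.9 kcal/mol for the allyl member and by +4.4 kcal/mol for the methoxycarbonyloxy member between B3LYP-D3(BJ)/def2-SVP and B3LYP-D3(BJ)/def2-TZVP; with its sign, as the methoxycarbonyloxy member's barrier less the allyl member's, the gap reads +3.3 kcal/mol and then +3.8 kcal/mol: a move of 0.5 kcal/mol.

Across 490 counted pairs of 505 reactions in this class, a gap moves by 0.5 kcal/mol in the median where a barrier moves by 4.1 kcal/mol (sizes alone), and by 1.0 kcal/mol or less in eight pairs of ten; of the 278 pairs whose gap is called at B3LYP-D3(BJ)/def2-SVP, the order at B3LYP-D3(BJ)/def2-TZVP is the same in 234, the reverse in none and too close to call in 44; the count takes in this pair too.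

Should a further pair of this class come up, take the gap at B3LYP-D3(BJ)/def2-SVP as the estimate of the gap at B3LYP-D3(BJ)/def2-TZVP, usually to within 1.0 kcal/mol; a barrier by itself moves by 4.1 kcal/mol in the median, at least twice as far as a gap (0.5 kcal/mol); none of these numbers says how accurate either level is.

This pair's gap moves by 0.5 kcal/mol, within the allowance of 1.0 kcal/mol; the order of the two holds, with the allyl member the lower at B3LYP-D3(BJ)/def2-SVP as at B3LYP-D3(BJ)/def2-TZVP.

How often such an estimate holds was counted on some computed cases of the class; for further cases it may hold less often.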